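All four paths start from the same two molecules: the diene `FC(F)(F)/[CH:1]=[CH:3]/[CH:8]=[CH2:9]`, with the trifluoromethyl group on C1, and the dienophile `O=C[C:5](Cl)=[CH2:6]`, with chlorine and the formyl group on C5. Every path joins the two ends of the diene, C1 and C9, to the two carbons of the dienophile, C5 and C6, and every drawn product holds a new six-membered ring. In each of these drawings C8-C3 rises to a double bond, while C9-C8, C3-C1 and C5-C6 each drop to a single bond.

The fork lies in the pairing of the ends. On the meta paths, drawn as `FC(F)(F)/[CH:1]=[CH:3]/[CH:8]=[CH2:9].O=C[C:5](Cl)=[CH2:6]>>O=C[C@:5]1(Cl)[CH2:9][CH:8]=[CH:3][C@H:1](C(F)(F)F)[CH2:6]1`, C9-C5 and C1-C6 are the new bonds. The methylene end of the dienophile meets the carbon that carries the trifluoromethyl group, and C1 and C5 end up linked through C6. On the ortho paths, drawn as `FC(F)(F)/[CH:1]=[CH:3]/[CH:8]=[CH2:9].O=C[C:5](Cl)=[CH2:6]>>O=C[C@@:5]1(Cl)[C@@H:1](C(F)(F)F)[CH:3]=[CH:8][CH2:9][CH2:6]1`, C9-C6 and C1-C5 are the new bonds. The two methylene ends meet, and C1 and C5 stand next to each other in the ring. Each pairing then goes by two names, endo and exo, taken from the formyl group: this reference group on the dienophile points towards the diene's two inner carbons in endo and away from them in exo. The four products are `O=C[C@]1(Cl)CC=C[C@H](C(F)(F)F)C1` for endo meta, `O=C[C@]1(Cl)CC=C[C@@H](C(F)(F)F)C1` for exo meta, `O=C[C@]1(Cl)CCC=C[C@@H]1C(F)(F)F` for endo ortho and `O=C[C@@]1(Cl)CCC=C[C@@H]1C(F)(F)F` for exo ortho.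

Three questions stand open. How far has each new bond come at each transition state? How high is each barrier? And do the barriers separate the pairings, the names, or neither? On every path the reacting atoms form a ring of six atoms at the transition state, and the carbonyl group on C5 is s-cis in all four.

Two measures serve for each new bond: its length and how far its bond order has changed, where the bond orders are of Wiberg's kind, in the IAO basis, at B3LYP-D3(BJ)/def2-SVP. Take the endo meta path. Its saddle point shows 2.56 Å for C9-C5 and 2.06 Å for C1-C6 at the transition state of the endo meta path. C9-C5 has made 22% of its change in bond order, and C1-C6 has made 46% of its change in bond order.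

Now the energy of this saddle point. The setting, unless another is named: electronic energy, ωB97M-V/def2-TZVP//B3LYP-D3(BJ)/def2-SVP, the gas phase, with a barrier measured from the separated molecules. The climb comes out as a 16.6 kcal/mol barrier in electronic energy above the separated molecules at ωB97M-V/def2-TZVP//B3LYP-D3(BJ)/def2-SVP in the gas phase on the endo meta path.

The exo name on the meta pairing comes next. The optimised structure has 2.56 Å for C9-C5 and 2.06 Å for C1-C6 at the transition state of the exo meta path. C9-C5 has made 22% of its change in bond order, and C1-C6 has made 46% of its change in bond order. The climb here comes out as a 17.2 kcal/mol barrier in electronic energy above the separated molecules at ωB97M-V/def2-TZVP//B3LYP-D3(BJ)/def2-SVP in the gas phase on the exo meta path.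

The ortho pairing brings the other two bonds, and its endo name comes up now. The computed geometry has 1.95 Å for C9-C6 and 2.82 Å for C1-C5 at the transition state of the endo ortho path. C9-C6 has made 51% of its change in bond order, and C1-C5 has made 15% of its change in bond order. Next comes a 16.8 kcal/mol barrier in electronic energy above the separated molecules at ωB97M-V/def2-TZVP//B3LYP-D3(BJ)/def2-SVP in the gas phase on the endo ortho path.

The exo ortho path remains. Its saddle point shows 1.96 Å for C9-C6 and 2.75 Å for C1-C5 at the transition state of the exo ortho path. C9-C6 has made 51% of its change in bond order, and C1-C5 has made 18% of its change in bond order. The calculation arrives at an 18.1 kcal/mol barrier in electronic energy above the separated molecules at ωB97M-V/def2-TZVP//B3LYP-D3(BJ)/def2-SVP in the gas phase on the exo ortho path.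

How do the four barriers stand beside one another? The two endo paths come up here. The barrier in electronic energy above the separated molecules at ωB97M-V/def2-TZVP//B3LYP-D3(BJ)/def2-SVP in the gas phase of the endo meta path and that of the endo ortho path lie 0.2 kcal/mol apart, which counts as about the same. Between these two, the endo meta path and the endo ortho path lie too close to name a winner. For the two meta paths, the barrier in electronic energy above the separated molecules at ωB97M-V/def2-TZVP//B3LYP-D3(BJ)/def2-SVP in the gas phase of the endo meta path and that of the exo meta path lie 0.6 kcal/mol apart, which counts as about the same. For the two ortho paths, the barrier in electronic energy above the separated molecules at ωB97M-V/def2-TZVP//B3LYP-D3(BJ)/def2-SVP in the gas phase on the endo ortho path, 16.8 kcal/mol, is lower than that on the exo ortho path, 18.1 kcal/mol. For the two exo paths, the barrier in electronic energy above the separated molecules at ωB97M-V/def2-TZVP//B3LYP-D3(BJ)/def2-SVP in the gas phase on the exo meta path, 17.2 kcal/mol, and that on the exo ortho path, 18.1 kcal/mol, are about the same. Across the pairing and the name at once, going from the exo ortho path to the endo meta path lowers the barrier in electronic energy above the separated molecules at ωB97M-V/def2-TZVP//B3LYP-D3(BJ)/def2-SVP in the gas phase by 1.5 kcal/mol, from 18.1 kcal/mol to 16.6 kcal/mol. Over the series, the calculation has a range of 1.5 kcal/mol between the lowest and the highest value of the barrier in electronic energy above the separated molecules at ωB97M-V/def2-TZVP//B3LYP-D3(BJ)/def2-SVP in the gas phase in the series.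

Which of the two new bonds has come further on each path? On the meta paths, C1-C6 is further along than C9-C5 at the transition state of the endo meta path, and C1-C6 is further along than C9-C5 at the transition state of the exo meta path. On the ortho paths, at the transition state of the endo ortho path, C9-C6 is further along than C1-C5, and C9-C6 is further along than C1-C5 at the transition state of the exo ortho path. Where on the way from reactants to products do these saddle points stand? In the calculation, the transition state is early in all four paths.

The products remain to be compared. In rising order of the reaction energy in electronic energy between the separate, relaxed molecules of the two sides at ωB97M-V/def2-TZVP//B3LYP-D3(BJ)/def2-SVP in the gas phase: the endo meta path, -49.8 kcal/mol, and the exo meta path, -49.8 kcal/mol, about the same; the exo ortho path, -46.0 kcal/mol, and the endo ortho path, -45.7 kcal/mol, about the same.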